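`COC(C[CH2:9][C:6](=O)[CH:8]=[N+:5]=[N-:4])OC`

The bonds to be made and broken are these: C9-C8 forms, while C9-C6 and C8-N5 break. In the same step, C6-C8 rises to a double bond, and N5-N4, drawn as a double bond, rises to a triple bond. With the reacting atoms labelled, the reaction reads `COC(C[CH2:9][C:6](=O)[CH:8]=[N+:5]=[N-:4])OC>>COC(C[CH2:9][CH:8]=[C:6]=O)OC.[N:5]#[N:4]`.

The reactant, `COC(C[CH2:9][C:6](=O)[CH:8]=[N+:5]=[N-:4])OC`, is an open chain with a ketone and a diazo group at one end and a dimethyl acetal at the other. Its carbonyl carbon C6 is bonded to the ketone oxygen and to two carbon neighbours, C8 and C9. C8 carries one hydrogen and is bonded to N5. As drawn, N5 bears a formal positive charge and the terminal atom N4 a formal negative charge. C9 is a methylene carbon. Its other neighbour is a second methylene carbon, which leads on to the acetal carbon, and that carbon carries one hydrogen and two methoxy groups. The molecule contains no ring.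

The products are `COC(C[CH2:9][CH:8]=[C:6]=O)OC` and `[N:5]#[N:4]`. The first is a ketene. In it, C6 keeps the oxygen and has C8 as its one carbon neighbour, with a double bond to each. C8 keeps its hydrogen and now carries the chain through C9. That chain arrives intact: the two methylene carbons stand between C8 and the acetal carbon, just as they stood between C6 and the acetal carbon in the reactant, and both methoxy groups stay on the acetal carbon. The second product is dinitrogen, made up of N5 and N4.

For this reaction's class there is a card, counted over 56 reactions that we computed ourselves; as drawn, each is a Wolff rearrangement, and each has a path that joins its two ends; all of them start from a diazoketone in which a primary carbon shifts (Wolff). A barrier counts from the minimum at the reactant end of the path; all energies are electronic, at ωB97M-V/def2-TZVP//B3LYP-D3(BJ)/def2-SVP in the gas phase. From 33.0 kcal/mol to 36.1 kcal/mol run the middle eight tenths of the card's barriers; the median of all is 34.0 kcal/mol. As an estimate for a member left out, the median of the others has a mean absolute error of 1.0 kcal/mol; for 88% of the members it lies within two kcal/mol. Left out in its turn, this reaction is given 34.0 kcal/mol. Its calculated barrier is 34.2 kcal/mol. Against the card's middle eight tenths this barrier lies inside the span. At 0.2 kcal/mol too low, the estimate's miss is smaller than the card's mean error of 1.0 kcal/mol. At the saddle point, for C9-C8 eight of ten of the card's reactions have 2.20 Å to 2.24 Å, the card estimates 2.22 Å, and the calculation gives 2.22 Å; for C9-C6 eight of ten of the card's reactions have 1.59 Å to 1.64 Å, the card estimates 1.60 Å, and the calculation gives 1.60 Å; for C8-N5 eight of ten of the card's reactions have 2.11 Å to 2.23 Å, the card estimates 2.19 Å, and the calculation gives 2.12 Å. As judged by how far its bonds have changed, the saddle point is early.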